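The structure `C[C:5](=O)[O:9]/[CH:6]=[N:7]/c1ccc(F)cc1` carries an acetyl group on O9, and O9 is attached to C6, a carbon with one hydrogen that is doubly bonded to N7, the nitrogen bearing a fluorophenyl ring with its fluorine para to N7. On the other side of the step stands `C[C:5](=O)[N:7](c1ccc(F)cc1)[CH:6]=[O:9]`. As drawn, from left to right, this step is a Mumm rearrangement. Each side is one neutral molecule, and the two are isomers. On the left the four reacting atoms form an open chain, in the order C5, O9, C6, N7, with C5 as the carbonyl carbon of the acetyl group. On the right N7 is the nitrogen of an imide, bonded to C5 of the acetyl group and to C6 of a formyl group. One new bond stands on the product side, N7-C5, joining the acetyl carbon to the nitrogen. One bond is gone, O9-C5, which joined that carbon to the oxygen. C6-N7 drops to a single bond, and C6-O9 rises to a double bond. O9, a bridging oxygen with two single bonds on the left, is on the right the carbonyl oxygen of the formyl group, with C6 as its sole neighbour. N7 is two-coordinate on the left and three-coordinate on the right.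

Everything here is at B3LYP-D3(BJ)/def2-SVP in the gas phase, the geometries and harmonic frequencies too; the two reaction energies told here are taken between the reactant and the product, each at its lowest located minimum, as the product side's energy less the reactant side's; throughout this class one molecule becomes another. This step has an electronic reaction energy of -13.7 kcal/mol; with zero-point energy it stands at -13.3 kcal/mol: a correction of +0.4 kcal/mol. Every vibration keeps some energy even at absolute zero, its zero-point energy; no molecule is gained or lost here, so the correction reflects stiffer or softer vibrations, not more or fewer of them. Over 14,077 computed steps of every class in which one molecule becomes another (up to 26 non-hydrogen atoms), the median correction is 0.0 kcal/mol, four in five from -0.9 kcal/mol to +1.8 kcal/mol; so a step of no known class is estimated by its electronic reaction energy unchanged, with 1.8 kcal/mol as the margin. Among 147 counted steps of this class the median correction is +0.9 kcal/mol; +0.4 kcal/mol to +1.1 kcal/mol holds four in five; this step's own correction lies at the lower end of that range. The reaction energy with zero-point energy of a further step of this class is estimated by its electronic reaction energy plus 0.9 kcal/mol, the margin being 0.5 kcal/mol, as far as that range reaches from the median; what the margin covers is the correction's spread, not the error of a reaction energy. This step by the coarser rule: -13.7 kcal/mol unchanged, against -13.3 kcal/mol from the calculation, a gap of 0.4 kcal/mol, inside that rule's margin of 1.8 kcal/mol. Worked with the class's median, -13.7 kcal/mol plus 0.9 kcal/mol comes to -12.8 kcal/mol, 0.5 kcal/mol from the computed -13.3 kcal/mol, inside the class's margin of 0.5 kcal/mol; the nearer estimate is the coarser one.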